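Two bonds have to be made in `COC(=O)[c:7]1o[cH:2][cH:1][cH:3]1.N#Cc1cccc([CH:8]=[O:5])c1>>COC(=O)[C@:7]12O[C@H:2]([CH:1]=[CH:3]1)[O:5][C@H:8]2c1cccc(C#N)c1`: C7-C8 and C2-O5. As drawn, from left to right, this step is a hetero-Diels-Alder reaction of a diene with a heterodienophile.

Nothing on the drawing breaks outright; what remains is a shuffle of double bonds. C8-O5, the carbon-oxygen double bond of the aldehyde `N#Cc1cccc([CH:8]=[O:5])c1`, drops to a single bond. In the furan ring of `COC(=O)[c:7]1[cH:3][cH:1][cH:2]o1`, C7-C3 drops to a single bond, C1-C2 drops to a single bond, and C3-C1 rises to a double bond. In the product `COC(=O)[C@:7]12[CH:3]=[CH:1][C@H:2]([O:5][C@H:8]1c1cccc(C#N)c1)O2`, C7 carries the ester group and C8 carries the benzene ring with the cyano group. The furan oxygen bridges C7 and C2, and C2 holds two oxygens.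

The saddle point was optimised at B3LYP-D3(BJ)/def2-SVP, as were the minima on both sides. At the saddle point the reacting atoms form a ring of six atoms, and the shape is exo. Every other level here is a single point on those structures.

What I want to know as someone who makes compounds is plain. How high is the barrier? How far does that number differ from level to level? And what does the reaction energy come to at each?

For the energies, here the level is B3LYP-D3(BJ)/def2-SVP in the gas phase, energies are told in electronic energy and a barrier is measured from the separated molecules, save where something else is named. The calculation starts me off with a barrier that comes to 22.4 kcal/mol in electronic energy above the separated molecules at B3LYP-D3(BJ)/def2-SVP in the gas phase. The first single point yields a barrier that comes to 26.7 kcal/mol in electronic energy above the separated molecules at B3LYP-D3(BJ)/def2-TZVP//B3LYP-D3(BJ)/def2-SVP in the gas phase. The second returns a barrier that comes to 21.3 kcal/mol in electronic energy above the separated molecules at PBE0-D3(BJ)/def2-TZVP//B3LYP-D3(BJ)/def2-SVP in the gas phase. The third brings a barrier that comes to 24.8 kcal/mol in electronic energy above the separated molecules at ωB97X-D/6-311+G(d,p)//B3LYP-D3(BJ)/def2-SVP in the gas phase. The fourth delivers a barrier that comes to 20.3 kcal/mol in electronic energy above the separated molecules at M06-2X/6-31G(d)//B3LYP-D3(BJ)/def2-SVP in the gas phase.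

Now the reaction energies, taken in that same sequence. The optimised minima give a reaction energy of 10.5 kcal/mol in electronic energy between the separate, relaxed molecules of the two sides at B3LYP-D3(BJ)/def2-SVP in the gas phase. The first single point yields a reaction energy of 15.2 kcal/mol in electronic energy between the separate, relaxed molecules of the two sides at B3LYP-D3(BJ)/def2-TZVP//B3LYP-D3(BJ)/def2-SVP in the gas phase. The second returns a reaction energy of 5.8 kcal/mol in electronic energy between the separate, relaxed molecules of the two sides at PBE0-D3(BJ)/def2-TZVP//B3LYP-D3(BJ)/def2-SVP in the gas phase. The third brings a reaction energy of 7.7 kcal/mol in electronic energy between the separate, relaxed molecules of the two sides at ωB97X-D/6-311+G(d,p)//B3LYP-D3(BJ)/def2-SVP in the gas phase. The fourth delivers a reaction energy of 2.9 kcal/mol in electronic energy between the separate, relaxed molecules of the two sides at M06-2X/6-31G(d)//B3LYP-D3(BJ)/def2-SVP in the gas phase.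

Last come the gaps on the barrier, in the sequence I have used throughout. For the first single point, with B3LYP-D3(BJ)/def2-SVP as the reference, B3LYP-D3(BJ)/def2-TZVP//B3LYP-D3(BJ)/def2-SVP gives a barrier, counted from the separated molecules, that is 4.3 kcal/mol higher, in electronic energy in the gas phase. For the second, with B3LYP-D3(BJ)/def2-SVP as the reference, PBE0-D3(BJ)/def2-TZVP//B3LYP-D3(BJ)/def2-SVP gives a barrier, counted from the separated molecules, that is 1.1 kcal/mol lower, in electronic energy in the gas phase. For the third, with B3LYP-D3(BJ)/def2-SVP as the reference, ωB97X-D/6-311+G(d,p)//B3LYP-D3(BJ)/def2-SVP gives a barrier, counted from the separated molecules, that is 2.4 kcal/mol higher, in electronic energy in the gas phase. And for the fourth, with B3LYP-D3(BJ)/def2-SVP as the reference, M06-2X/6-31G(d)//B3LYP-D3(BJ)/def2-SVP gives a barrier, counted from the separated molecules, that is 2.1 kcal/mol lower, in electronic energy in the gas phase.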